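Bonds to make and break, by label, in `[CH2:8]=[CH2:2].[H]/N=[C:4](/N(C)N)[NH2:9]>>[H]/N=[C:4](/N(C)N)[CH2:2][CH2:8][NH2:9]`: C2-C4 and C8-N9 form, C4-N9 breaks. The steps classed with this one are steps that start from two molecules, taken from a public data set and computed anew; they share one pattern of bonds with it: a carbon-carbon bond forms, a carbon-nitrogen bond forms, a carbon-nitrogen bond breaks and a carbon-carbon double bond becomes a single bond. Of a structure only the changing bonds, and which of them have an atom in common, decide on membership; 10 non-hydrogen atoms is the largest member's size. One molecule is ethylene, `[CH2:8]=[CH2:2]`: two methylene ends, C2 and C8, joined by a double bond and carrying two hydrogens each, with nothing else attached. The other, `[H]/N=[C:4](/N(C)N)[NH2:9]`, has a central carbon, C4, that carries no hydrogen and is bonded to three nitrogens. One of them is N9, an amino nitrogen with two hydrogens, held to C4 by a single bond. The second is an imine nitrogen, double-bonded to C4 and carrying one hydrogen. The third carries a methyl group and an amino group of its own. C2-C8 drops to a single bond. At the saddle point the reacting atoms form a ring of four atoms, with C4 joined to C2, C2 to C8, C8 to N9 and N9 to C4. New in the product, `[H]/N=[C:4](/N(C)N)[CH2:2][CH2:8][NH2:9]`, is a two-carbon chain on C4, with C2 standing where N9 stood. C8 ends that chain and bears N9 as its amino group. In this class two molecules meet at the saddle point; level, geometries and harmonic frequencies: B3LYP-D3(BJ)/def2-SVP, gas phase; both barriers count from the separated molecules. At absolute zero the vibrations still hold energy, the zero-point energy; its change up to the saddle point corrects the electronic barrier. For this step the calculation gives 66.5 kcal/mol in electronic energy and 67.6 kcal/mol with zero-point energy: its correction is +1.1 kcal/mol. +1.1 kcal/mol is the median correction over 210 of the class's steps, and +0.3 kcal/mol to +1.9 kcal/mol holds four in five of them; the step told here lies inside that range. Adding 1.1 kcal/mol to the electronic barrier of each of these steps gave the one with zero-point energy to within 0.8 kcal/mol in at least four cases in five: the margin to keep. Here: 66.5 kcal/mol plus 1.1 kcal/mol makes 67.6 kcal/mol, against 67.6 kcal/mol computed: 0.0 kcal/mol apart, inside the margin.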